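Two bonds have to break and two have to become double in `C1CC[C:6]2(C1)[O:2][O:5][O:4][CH2:1]2>>[O:4]=[CH2:1].C1CC[C:6](=[O+:2][O-:5])C1`: C6-C1 breaks, O5-O4 breaks, O4-C1 rises to a double bond and C6-O2 rises to a double bond. The step drawn here, read from left to right, is a cycloreversion of a primary ozonide to a carbonyl oxide and a carbonyl compound. The reactant `C1CC[C:6]2(C1)[CH2:1][O:4][O:5][O:2]2` holds a five-membered ring of C6, O2, O5, O4 and C1, with three oxygens in a row: O2 on C6, O4 on C1 and O5 between them. C6 also belongs to a cyclopentane ring and bears no hydrogen, and C1 is a methylene carbon. One product, `[CH2:1]=[O:4]`, is formaldehyde, made of C1 and O4 with the two hydrogens of C1. The other, `[O-:5][O+:2]=[C:6]1CCCC1`, is the carbonyl oxide of cyclopentanone: C6 is doubly bonded to O2, O2 carries the formal plus charge and O5, now terminal, the formal minus charge. Nothing was optimised in a solvent model: the gas-phase geometries are kept, and the energy in such a model is computed on them as they are; as its zero a barrier has the reactant at its lowest located minimum; one level serves throughout, B3LYP-D3(BJ)/def2-SVP, and the energies are electronic. From the gas phase to a conductor-like polarizable continuum model of acetonitrile this step's barrier goes from 13.9 kcal/mol to 10.5 kcal/mol: a change of -3.4 kcal/mol. Taking the 32 counted steps of the class together, this change of medium moves the barrier by -3.1 kcal/mol in the median; -3.6 kcal/mol to -2.4 kcal/mol covers eight of ten steps; this step belongs to those counted and lies within that span. With a further step of the class in view, the barrier in the conductor-like model of acetonitrile is estimated as the one in the gas phase less 3.1 kcal/mol, the margin being 0.7 kcal/mol (so far does the span reach from its median); such a margin leaves the continuum model's own error aside. Worked through for this step, 13.9 kcal/mol less 3.1 kcal/mol equals 10.8 kcal/mol; the calculation in the conductor-like model of acetonitrile gives 10.5 kcal/mol; the two lie 0.3 kcal/mol apart, inside the margin; without the 3.1 kcal/mol of the rule the gap is 3.4 kcal/mol.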